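Which bonds does the step `C[Si](C)(C)/[C:10](=[CH:9]/[CH-:1][N+:6](C)=[CH2:8])[CH3:3]>>C[Si](C)(C)[C:10](/[CH:9]=[CH:1]\[N:6](C)[CH3:8])=[CH2:3]` make and break, and where does that step stand in its class? C10 carries a trimethylsilyl group and the methyl group of C3, and a double bond joins it to C9; C8 is a methylene group on N6, which also carries a methyl group. As drawn, from left to right, this step is a [1,6] shift of hydrogen from a methyl group, cis to the dipole on the far carbon of the vinyl group, to the methylene end of a vinyl azomethine ylide, giving an N-methyl-1-aminodiene. The reactant `[CH2:8]=[N+:6](C)[CH-:1]/[CH:9]=[C:10](\[CH3:3])[Si](C)(C)C` is an ylide with no net charge: N6 bears the formal positive charge and C1 the formal negative charge, and C1 stands between N6 and C9. The product `[CH2:3]=[C:10](/[CH:9]=[CH:1]\[N:6](C)[CH3:8])[Si](C)(C)C` has no formal charges: it is a diene whose chain runs C3, C10, C9, C1, with a dimethylamino group on C1 and the trimethylsilyl group on C10. New on the product side is the H3-C8 bond, which turns the methylene group of the reactant into a second methyl group on N6. Gone is the H3-C3 bond: H3 passes from C3 to C8, and C3 is left as a terminal methylene group. C3-C10 rises to a double bond, and C9-C1 rises to a double bond. C10-C9 drops to a single bond, and N6-C8 drops to a single bond. Each reaction energy is taken between the reactant and the product, each at its lowest located minimum; electronic energies in the gas phase are used throughout; one set of geometries, optimised at B3LYP-D3(BJ)/def2-SVP, serves both levels. For this step the calculation gives a reaction energy of -18.1 kcal/mol at B3LYP-D3(BJ)/def2-SVP and of -23.3 kcal/mol at ωB97M-V/def2-TZVP; the shift is -5.2 kcal/mol. For this class (127 counted steps), the same change of level shifts the reaction energy by -4.5 kcal/mol in the median, by -5.7 kcal/mol to -3.3 kcal/mol in eight of ten; among those counted, this step lies inside that span. Given a further step of the class, take 4.5 kcal/mol off its reaction energy at B3LYP-D3(BJ)/def2-SVP to estimate the one at ωB97M-V/def2-TZVP, allowing 1.2 kcal/mol, that span's farthest reach from its median; it is the shift's spread that the margin measures: how near either level comes to the true value is another matter. This step by the rule: -18.1 kcal/mol less 4.5 kcal/mol comes to -22.6 kcal/mol; the value computed at ωB97M-V/def2-TZVP is -23.3 kcal/mol, 0.7 kcal/mol away, inside the margin; taken over unchanged, the value at B3LYP-D3(BJ)/def2-SVP would lie 5.2 kcal/mol from the one at ωB97M-V/def2-TZVP.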